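`C=CC[N+:1](=[CH2:7])[O-:6].FC(F)(F)C(F)(F)[CH:4]=[CH2:5]`

You have an allyl group on N1 and a pentafluoroethyl group on C4, and both stand in this reaction as drawn: `C=CC[N+:1](=[CH2:7])[O-:6].FC(F)(F)C(F)(F)[CH:4]=[CH2:5]>>C=CC[N:1]1[CH2:7][C@@H:4](C(F)(F)C(F)(F)F)[CH2:5][O:6]1`. The step drawn here, read from left to right, is a 1,3-dipolar cycloaddition of a nitrone to an alkene.

What is on the left side? There are two molecules. The nitrone carries a formal positive charge on N1 and a formal negative charge on O6. N1 is double-bonded to C7, a methylene end with two hydrogens, and joined to O6 by a single bond. The alkene has its double bond between C4 and C5: C5 is a methylene end, and C4 bears one hydrogen. Next to C4 stands the carbon of the pentafluoroethyl group that bears two fluorines, with the trifluoromethyl group beyond it.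

And on the right side? You find one molecule with no formal charges, built on a five-membered ring that runs N1, C7, C4, C5, O6 and back to N1.

Which bonds are new? C7-C4 forms, joining the methylene end of the nitrone to the alkene carbon that bears the pentafluoroethyl group. O6-C5 forms, joining the oxygen to the methylene end of the alkene.

Which bonds are gone? No bond breaks outright: C7-N1 drops to a single bond, and C4-C5 drops to a single bond.

What sits at the reacting atoms in the product? N1 has three single bonds, to the allyl group, C7 and O6. C4 holds a hydrogen, the pentafluoroethyl group, C7 and C5, and it is drawn as a stereocentre.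

Both levels are run on one set of geometries, from B3LYP-D3(BJ)/def2-SVP; all energies are electronic energies in the gas phase; a reaction energy is the difference between the separate, relaxed molecules of the two sides. From B3LYP-D3(BJ)/def2-SVP to B3LYP-D3(BJ)/def2-TZVP this step's reaction energy goes from -34.4 kcal/mol to -25.3 kcal/mol; that is a shift of +9.1 kcal/mol. For this class (482 counted steps), shifts run from +6.2 kcal/mol to +8.4 kcal/mol in eight cases of ten, with a median of +7.3 kcal/mol; among those counted, this step lies over that span. For a further step of this class, the estimate of the reaction energy at B3LYP-D3(BJ)/def2-TZVP is the value at B3LYP-D3(BJ)/def2-SVP plus 7.3 kcal/mol, allowing 1.1 kcal/mol, as far as that span reaches from the median; such a margin covers the move from one level to the other and says nothing of the error left at the second. Worked on this step, -34.4 kcal/mol plus 7.3 kcal/mol makes -27.1 kcal/mol, against -25.3 kcal/mol at B3LYP-D3(BJ)/def2-TZVP, 1.8 kcal/mol away, outside the margin. B3LYP-D3(BJ)/def2-TZVP puts this step's reaction energy too high: on the same geometries ωB97M-V/def2-TZVP gives -36.2 kcal/mol.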